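Question: for the step `[N-:2]=[N+:1]=[O:7].COC(=O)O[CH:8]=[CH2:9]>>COC(=O)O[C@H:8]1[N:2]=[N:1][O:7][CH2:9]1`, where on the path does the transition state lie, and how high is the barrier?

Answer: the structures come first. Nitrous oxide, `[N-:2]=[N+:1]=[O:7]`, is a chain of three atoms, with N2 at one end, N1 in the middle and O7 at the other end. As drawn, N1 carries the formal positive charge and N2 the formal negative charge. The alkene `[CH2:9]=[CH:8]OC(=O)OC` has its double bond between C8 and C9. C8 bears one hydrogen and the oxygen of a carbonate group, and the far side of that group ends in a methoxy group. C9 is a plain methylene end, with two hydrogens and no other group on it. The drawn product `COC(=O)O[C@@H:8]1[CH2:9][O:7][N:1]=[N:2]1` holds a ring of five atoms. Going round that ring, the atoms run C8, N2, N1, O7, C9, and the carbonate group stays on C8.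

Two bonds form. O7-C9 closes onto the methylene end, and N2-C8 forms at the carbon that bears the carbonate group. In the same step, O7-N1 drops to a single bond. C9-C8 drops to a single bond as well.

As drawn, from left to right, this step is a 1,3-dipolar cycloaddition of nitrous oxide to an alkene. The path runs in one stage.

Now to the path itself. The level is B3LYP-D3(BJ)/def2-SVP in the gas phase, the energies are given in electronic energy and a barrier is counted from the complex of the two partners, unless something else is named. By bond order is meant the Wiberg bond order in the IAO basis.

The atoms to watch on the climb are O7 with C9 and N2 with C8. 25% into the stretch of the path in which the bonds change, the electronic energy at B3LYP-D3(BJ)/def2-SVP in the gas phase stands at 25.2 kcal/mol above the complex of the two partners; O7-C9 is 2.23 Å long (bond order 0.16), N2-C8 is 2.23 Å long (0.18).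

Where does the transition state lie? The transition state lies at 47% of the stretch of the path in which the bonds change. How far have the forming bonds come there? Early or late is judged here by the bond orders: on average the two forming bonds have come 42% of their way at the transition state (early under 40%, late over 60%), which makes it central; the place on the way, in per cent of the stretch, is a second measure.

How high is the saddle point? The calculation gives a 30.4 kcal/mol barrier in electronic energy above the complex of the two partners at B3LYP-D3(BJ)/def2-SVP in the gas phase. Beside it stands a 33.6 kcal/mol barrier in electronic energy above the complex of the two partners at ωB97M-V/def2-TZVP//B3LYP-D3(BJ)/def2-SVP in the gas phase.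

Then come O7-C9 and N2-C8 once more, on the far side of the saddle point. 96% into the stretch of the path in which the bonds change, the electronic energy at B3LYP-D3(BJ)/def2-SVP in the gas phase stands at 3.4 kcal/mol above the complex of the two partners; O7-C9 is 1.56 Å long (bond order 0.86), N2-C8 is 1.58 Å long (0.90). The path goes on beyond the point at 96% of that stretch: the energy there is still 5.2 kcal/mol above the minimum at the product end of the path. For the step as a whole, the calculation finds a reaction energy of -1.8 kcal/mol in electronic energy between the minima at the two ends of the path at B3LYP-D3(BJ)/def2-SVP in the gas phase.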